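Start at the reactant end of the path, before any bond has started to change. Look at the whole step as drawn, with the reacting atoms labelled: `CO[C:3]1=[CH:2][C:7](=O)[C@H:1]1OC(C)=O>>CO/[C:3]([CH:2]=[C:7]=O)=[CH:1]\OC(C)=O`. The step drawn here, read from left to right, is an electrocyclic ring opening of a cyclobutenone to a vinylketene.

What do you have in front of you on the left? A four-membered ring of carbon atoms, with one double bond inside the ring and one carbonyl group as a ring member. Walk round that ring and you meet C1, C3, C2 and C7, and then C1 again. C3 carries a methoxy group, attached through its oxygen, and the ring double bond joins C3 to C2. C2 carries one hydrogen. C7 is the carbonyl carbon, doubly bonded to its oxygen. C1 is the saturated ring carbon and the stereocentre of the molecule: it stands between C3 and C7 and carries one hydrogen and an acetoxy group, attached through an oxygen.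

And what stands on the right? An open chain. Read along it from the ketene oxygen: that oxygen is doubly bonded to C7, C7 is doubly bonded to C2, C2 is singly bonded to C3, and C3 is doubly bonded to C1. The methoxy group is still on C3. The hydrogen and the acetoxy group are still on C1, which now is a doubly bonded carbon with no stereocentre.

Which bonds change between these two structures? C7-C1 breaks, and that opens the ring. It is the one bond lost, and no new bond forms between atoms that were apart. C7-C2 rises to a double bond, which completes the ketene unit. C3-C1 rises to a double bond. C2-C3 drops to a single bond.

What sits on the reacting atoms, then? Keep the drawing in view. The acetoxy oxygen stands on C1, at one end of the breaking bond, and the carbonyl oxygen stands on C7, at the other end. The methoxy oxygen stands on C3, the atom next to C1 in the ring. Three of the four reacting carbon atoms bear an oxygen: C1, C3 and C7. C2 bears a hydrogen.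

Counted from the minimum at the reactant end of the path, the energies are electronic, at B3LYP-D3(BJ)/def2-SVP in the gas phase; how far a bond has come is measured by the share made of its change in Wiberg bond order from end to end of the path. 21.9 kcal/mol is the barrier, +5.8 kcal/mol the reaction energy. The saddle point has C7-C1 at 2.15 Å (bond order 0.37). The breaking bond has come 60% of its way at the saddle point; the 632 steps of its class computed alike show a median of 59%, eight of ten between 56% and 63%: this step lies inside that span. These steps split at their median reaction energy, -1.5 kcal/mol: the half with the lower reaction energies has its saddle points at a median of 58%, the other half at 60%: in this class the bonds have come less far at the saddle points of the steps with the lower reaction energies; this step is of the half with the higher reaction energies. Three classes computed alike, in the order of their median reaction energies, each with that median and with the median of how far the bonds have come at its saddle points: a 1,3-dipolar cycloaddition of a nitrile imine to an alkene, 273 steps: -56.0 kcal/mol, 23%; a 1,3-dipolar cycloaddition of a diazo compound to an alkene, 657 steps: -23.3 kcal/mol, 34%; this step's class, 632 steps: -1.5 kcal/mol, 59%. Within 4 points of the median of this step's class: there lie eight of ten or more of its steps, and so much a next step of the class has to allow for; less far the lower that next step's reaction energy. At the more reliable ωB97M-V/def2-TZVP the median reaction energy for the 1,3-dipolar cycloaddition of a diazo compound to an alkene would be about -31 kcal/mol in place of -23.3 kcal/mol.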